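Read the groups off the drawing of `CN1C[C:1](=O)[CH:2]2[NH:9][CH:4]12>>CN1C[C:1](=O)[NH:9][CH:2]=[CH:4]1`: C2 carries the ketone carbon C1, and C4 carries the nitrogen that bears the methyl group. The bonds that change in this step: a carbon-nitrogen bond forms, a carbon-carbon bond breaks, a carbon-nitrogen bond breaks and a carbon-carbon single bond becomes a double bond; the members of its class, steps that start from one molecule, drawn from two public data sets and recomputed here, share this pattern. The sorting looks at the changing bonds and at which of them share an atom, at nothing beyond in the molecule; the members hold up to 10 non-hydrogen atoms.

The starting material, `CN1C[C:1](=O)[CH:2]2[NH:9][CH:4]21`, is a bicycle: a five-membered ring made of the methyl-bearing nitrogen, a methylene group, C1, C2 and C4, and a three-membered ring made of C2, C4 and N9, the two rings sharing the bond between C2 and C4. N9 carries one hydrogen and is bonded to both C2 and C4, and C2 and C4 each carry one hydrogen. C1 stands between the methylene group and C2. In the step, N9-C1 forms, C1-C2 breaks, N9-C4 breaks, and C2-C4 rises to a double bond. At the saddle point the reacting atoms N9, C1, C2 and C4 form a ring of four atoms. The product `CN1[CH:4]=[CH:2][NH:9][C:1](=O)C1` has one six-membered ring: C1 is now an amide carbon bonded to N9, N9 links C1 to C2, and C2 and C4 are the two ends of the new double bond, with C4 bonded to the methyl-bearing nitrogen.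

The geometries come from B3LYP-D3(BJ)/def2-SVP; the barriers, electronic energies in the gas phase, count from the minimum at the reactant end of the path. The barrier of this step: 45.9 kcal/mol at M06-2X/def2-TZVP; 44.5 kcal/mol at ωB97M-V/def2-TZVP; the move, -1.4 kcal/mol. Of its class 419 steps are computed alike: for them that move has a median of +0.1 kcal/mol, and eight of ten lie between -1.2 kcal/mol and +1.2 kcal/mol: this step lies under the lower end of that span. In the median the class hardly moves, by +0.1 kcal/mol: what matters is the allowance; the barrier at ωB97M-V/def2-TZVP of a next step computed alike is estimated by its barrier at M06-2X/def2-TZVP with the class's median added, give or take 1.3 kcal/mol: of the steps counted, eight of ten or more bear that out. Taken as it is, this step's barrier at M06-2X/def2-TZVP misses the one at ωB97M-V/def2-TZVP by 1.4 kcal/mol; adding the median gives 46.0 kcal/mol and leaves 1.5 kcal/mol: outside the allowance; here the barrier at M06-2X/def2-TZVP taken as it is lies nearer than the sum. This step is one of the 419 steps counted.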